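`C[Si](C)(C)[C@H:9]1[C:4](=O)[CH:6]=[C:8]1c1ccco1>>C[Si](C)(C)/[CH:9]=[C:8](\c1ccco1)[CH:6]=[C:4]=O`

`C[Si](C)(C)[C@H:9]1[C:4](=O)[CH:6]=[C:8]1c1ncco1>>C[Si](C)(C)/[CH:9]=[C:8](\c1ncco1)[CH:6]=[C:4]=O`

The pair shown is made of two reactions of a single class: from left to right as drawn, an electrocyclic ring opening of a cyclobutenone to a vinylketene each time.

Both the 2-furyl member and the oxazol-2-yl member start from a four-membered carbon ring that holds a ketone and carries a trimethylsilyl group. On the left-hand side of each reaction, C4 is the carbonyl carbon, C6 is its ring neighbour with a double bond to C8, and C9, the carbon with the trimethylsilyl group, is bonded to both C8 and C4. On the right-hand side the ring is gone, and an open chain runs from C9 through C8 and C6 to C4, the ketene carbon. The bond changes are the same in both members. C4-C9 breaks. C4-C6 rises to a double bond. C8-C9 rises to a double bond. C6-C8 drops to a single bond. The one group that differs between the members is the five-membered ring on C8, and it stands on that atom on both sides. The 2-furyl member has a furan ring there. The oxazol-2-yl member has an oxazole ring, with a nitrogen in place of the ring carbon next to the attachment point. That swapped atom lies one atom beyond C8's direct neighbour.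

The four reaction energies are electronic energies, computed for the gas phase; at neither level is a structure relaxed again: reactants and products stand as optimised at B3LYP-D3(BJ)/def2-SVP; one definition serves both members: right-hand side less left-hand side, taken between the reactant and the product, each at its lowest located minimum; two reaction energies within 1.0 kcal/mol of each other are too close to call; otherwise the more negative one is named as the lower.

The 2-furyl member has a reaction energy of 0.0 kcal/mol at M06-2X/def2-TZVP, the oxazol-2-yl member one of -1.9 kcal/mol: the oxazol-2-yl member is lower in reaction energy by 1.9 kcal/mol.

The 2-furyl member's reaction energy at ωB97M-V/def2-TZVP amounts to 2.2 kcal/mol, the oxazol-2-yl member's to 0.4 kcal/mol; the difference comes to 1.8 kcal/mol, and the lower value belongs to the oxazol-2-yl member.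

Subtracting the 2-furyl member's reaction energy from the oxazol-2-yl member's gives the energy of a formal exchange: the oxazol-2-yl member's reaction forwards, the 2-furyl member's backwards.

On going from M06-2X/def2-TZVP to ωB97M-V/def2-TZVP the reaction energy of the 2-furyl member shifts by +2.2 kcal/mol, the one of the oxazol-2-yl member by +2.3 kcal/mol; with its sign, the difference is -1.9 kcal/mol before and -1.8 kcal/mol after the change, 0.1 kcal/mol apart.

Within the class (350 counted pairs from 307 reactions), the median shift of a reaction energy is 2.4 kcal/mol in size, the median change of a difference 0.3 kcal/mol; eight in ten differences change by 0.6 kcal/mol or less; a lower member can be named at M06-2X/def2-TZVP in 247 pairs: at ωB97M-V/def2-TZVP the same member is lower in 229, the other in none, and the call is too close in 18; this pair was itself counted.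

If the pair is a new one of this class, take the difference as it stands at M06-2X/def2-TZVP and use that value at ωB97M-V/def2-TZVP: eight pairs out of ten stay within 0.6 kcal/mol; the ranking is kept in 229 of 247 ranked pairs; one reaction energy alone shifts by 2.4 kcal/mol in the median, at least double the 0.3 kcal/mol of a difference; agreement between the two settings is counted; the accuracy of either level is a separate matter.

The rule, applied to this pair, misses by 0.1 kcal/mol, within the 0.6 kcal/mol allowed; the oxazol-2-yl member stays the lower member, at M06-2X/def2-TZVP and at ωB97M-V/def2-TZVP.

How often such an estimate holds was counted on some computed cases of the class; for further cases it may hold less often.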